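Two bonds have to be made in `c1csc([C:7]#[N+:6][O-:8])c1.CCC[CH:1]=[CH2:3]>>CCC[C@H:1]1[O:8][N:6]=[C:7](c2cccs2)[CH2:3]1`: C7-C3 forms between the carbon of the nitrile oxide and the methylene end of the alkene, and O8-C1 forms between the oxygen of the nitrile oxide and the alkene carbon that bears the propyl chain. C3-C1 drops to a single bond. C7-N6 is drawn triple on the left and double on the right. The atoms C1, O8, N6, C7 and C3 stand in a ring of five atoms in the product, with the thienyl group on C7 and the propyl chain on C1.

The step drawn here, read from left to right, is a 1,3-dipolar cycloaddition of a nitrile oxide to an alkene.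

How high is the barrier of this step? In what comes, energies are given in electronic energy at ωB97M-V/def2-TZVP//B3LYP-D3(BJ)/def2-SVP in the gas phase and a barrier is counted from the separated molecules, unless something else is named. The calculation gives a 12.4 kcal/mol barrier at ωB97M-V/def2-TZVP//B3LYP-D3(BJ)/def2-SVP in the gas phase, in electronic energy, above the separated molecules.

What becomes of that number when the saddle point stays the same and the kind of energy changes? Zero-point energy comes in next, for a 13.1 kcal/mol barrier at ωB97M-V/def2-TZVP//B3LYP-D3(BJ)/def2-SVP in the gas phase, in electronic energy with zero-point energy, above the separated molecules. Enthalpy comes with a 12.9 kcal/mol barrier at ωB97M-V/def2-TZVP//B3LYP-D3(BJ)/def2-SVP in the gas phase, in enthalpy, above the separated molecules. Free energy brings a 25.0 kcal/mol barrier at ωB97M-V/def2-TZVP//B3LYP-D3(BJ)/def2-SVP in the gas phase, in free energy (harmonic, 1 atm), above the separated molecules.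

What do the soft vibrations contribute? The treatment of low modes after Grimme places the entropy of each vibration between that of a harmonic oscillator and that of a free rotor, closer to the rotor the softer the vibration, and leaves zero-point energy and enthalpy harmonic. In that treatment the step has a 26.3 kcal/mol barrier at ωB97M-V/def2-TZVP//B3LYP-D3(BJ)/def2-SVP in the gas phase, in free energy (low modes after Grimme, 1 atm), above the separated molecules.

And the standard state? The two free energies at the other standard state are a 23.1 kcal/mol barrier at ωB97M-V/def2-TZVP//B3LYP-D3(BJ)/def2-SVP in the gas phase, in free energy (harmonic, 1 M), above the separated molecules and a 24.4 kcal/mol barrier at ωB97M-V/def2-TZVP//B3LYP-D3(BJ)/def2-SVP in the gas phase, in free energy (low modes after Grimme, 1 M), above the separated molecules.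

What do other levels of theory make of the same structures? Side by side, with the saddle point and the minima on both sides kept as optimised at B3LYP-D3(BJ)/def2-SVP, the barrier in electronic energy above the separated molecules in the gas phase comes to 8.4 kcal/mol at B3LYP-D3(BJ)/def2-SVP, 6.5 kcal/mol at B3LYP-D3(BJ)/6-31G(d), 8.8 kcal/mol at PBE0-D3(BJ)/def2-SVP, 14.3 kcal/mol at ωB97X-D/def2-TZVP and 12.4 kcal/mol at ωB97M-V/def2-TZVP. Each can also be set against the level of the geometry. For the first neighbour, going from B3LYP-D3(BJ)/def2-SVP to B3LYP-D3(BJ)/6-31G(d)//B3LYP-D3(BJ)/def2-SVP, in electronic energy in the gas phase, lowers the barrier, counted from the separated molecules, by 1.9 kcal/mol. For the second, going from B3LYP-D3(BJ)/def2-SVP to PBE0-D3(BJ)/def2-SVP//B3LYP-D3(BJ)/def2-SVP, in electronic energy in the gas phase, moves the barrier, counted from the separated molecules, by 0.4 kcal/mol: the two values count as about the same. And for the third, going from B3LYP-D3(BJ)/def2-SVP to ωB97X-D/def2-TZVP//B3LYP-D3(BJ)/def2-SVP, in electronic energy in the gas phase, raises the barrier, counted from the separated molecules, by 5.9 kcal/mol.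

Where does the step lead? It ends at `CCC[C@@H]1CC(c2cccs2)=NO1`. The step has a -39.7 kcal/mol reaction energy at B3LYP-D3(BJ)/def2-SVP in the gas phase, in electronic energy, between the minima at the two ends of the path. It also has a -48.5 kcal/mol reaction energy at ωB97M-V/def2-TZVP//B3LYP-D3(BJ)/def2-SVP in the gas phase, in electronic energy, between the minima at the two ends of the path.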